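`N#CC[C@H]1C[C@@H:5]2[C:6](=O)[O:2][C@H:7]1[CH:4]=[CH:1]2`

Bonds to account for: C5-C6 and C7-O2 break, and no new bond joins two atoms that were apart, in `N#CC[C@H]1C[C@@H:5]2[C:6](=O)[O:2][C@H:7]1[CH:4]=[CH:1]2>>O=[C:6]=[O:2].N#CC[C@H]1C[CH:5]=[CH:1][CH:4]=[CH:7]1`. As drawn, from left to right, this step is a retro-Diels-Alder loss of carbon dioxide from the bicyclic adduct of a 2-pyrone and an alkene.

Notes to self on the drawing. The left side is one molecule, a bicycle with C5 and C7 as its bridgeheads, each carrying one hydrogen. Three two-atom bridges run between them. The first is the cyclic ester link: C5 holds the carbonyl carbon C6, and C7 holds the ring oxygen O2. The second is C1 and C4, joined by a double bond, with C1 on C5 and C4 on C7. The third is made of two unlabelled carbons: a methylene on C5 and, on C7, a ring carbon bearing the cyanomethyl group. The right side has two molecules. One is carbon dioxide, built from C6, O2 and the carbonyl oxygen; here O2-C6 rises to a double bond. The other is a cyclohexadiene, the six-membered carbon ring left behind. In it, C5-C1 rises to a double bond, C4-C7 rises to a double bond, and C1-C4 drops to a single bond.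

Each reaction energy is taken between the separate, relaxed molecules of the two sides; electronic energies in the gas phase are used throughout; the two levels differ in how the energy is computed, not in the structures: the geometries are those of B3LYP-D3(BJ)/def2-SVP. For this step the calculation gives a reaction energy of -10.0 kcal/mol at B3LYP/def2-SVP and of -4.6 kcal/mol at B3LYP-D3(BJ)/def2-SVP, a shift of +5.4 kcal/mol. Over 384 counted steps of this class, the shift has its median at +6.2 kcal/mol; +5.5 kcal/mol to +7.2 kcal/mol holds eight of ten; this step is among those counted and lies under that span. As to a further step of the class, the class's rule gives that step's reaction energy at B3LYP-D3(BJ)/def2-SVP as the one at B3LYP/def2-SVP plus 6.2 kcal/mol; 1.0 kcal/mol is the margin, that span's farthest reach from its median; the margin is on the shift between the two levels alone, not on how accurate either level is. On this step: -10.0 kcal/mol plus 6.2 kcal/mol gives -3.8 kcal/mol, against -4.6 kcal/mol at B3LYP-D3(BJ)/def2-SVP, a gap of 0.8 kcal/mol, inside the margin; since the margin is the span's longer side, a step beyond the end nearer the median can still lie inside it.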